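`N[C:1](N)=[C:5](N)C[C:8](O)=[O:7]`

Amino groups on both alkene carbons, two on C1 and one on C5, and a carboxyl group one methylene away from C5: that is `N[C:1](N)=[C:5](N)C[C:8](O)=[O:7]>>N[C:1]1(N)[O:7][C@:8]2(O)C[C@@:5]21N`. In this step a carbon-carbon bond forms, a carbon-oxygen bond forms, a carbon-carbon double bond becomes a single bond and a carbon-oxygen double bond becomes a single bond; the steps of its class, steps that start from one molecule, taken from a public data set and computed anew, all share this pattern of bonds between the same elements. The sorting looks at the changing bonds and at which of them share an atom, at nothing beyond in the molecule; the members hold up to 9 non-hydrogen atoms. The reactant is an open-chain carboxylic acid with its alkene at C1-C5 and its carbonyl at C8-O7; the methylene carbon links C5 to the acid carbon C8, which bears the hydroxyl group. Two bonds form in this step: C8-C5 and C1-O7. C1-C5 drops to a single bond, and C8-O7 drops to a single bond. At the saddle point the reacting atoms C1, C5, C8 and O7 form a ring of four atoms. The product is bicyclic: a four-membered ring of C1, C5, C8 and O7 shares the new C8-C5 bond with a three-membered carbocycle that holds the methylene carbon. C1 is now a saturated carbon with two amino groups and the ring oxygen O7, C5 a saturated carbon with one amino group, and C8 a saturated carbon with a hydroxyl group and O7. The geometries come from B3LYP-D3(BJ)/def2-SVP; the barriers, electronic energies in the gas phase, count from the minimum at the reactant end of the path. -1.0 kcal/mol: by so much this step's barrier moves from M06-2X/def2-TZVP, 57.6 kcal/mol, to ωB97M-V/def2-TZVP, 56.6 kcal/mol. Eight of ten of the 118 steps of its class computed alike show a move between -2.7 kcal/mol and -0.7 kcal/mol, with a median of -1.8 kcal/mol: this step lies inside that span. An estimate for a next step of the class computed alike: its barrier at M06-2X/def2-TZVP and the class's median on top, 1.1 kcal/mol either way, for the barrier at ωB97M-V/def2-TZVP; eight of ten or more of the counted steps bear that out. Left as it stands, this step's 57.6 kcal/mol at M06-2X/def2-TZVP lies 1.0 kcal/mol from its barrier at ωB97M-V/def2-TZVP; the class's median added gives a sum of 55.8 kcal/mol, 0.8 kcal/mol away: within the allowance. The 118 steps counted include this step.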